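The first thought on seeing the structures goes to three partners: `COc1cc(/C=C/[C@H](C(F)(F)F)[OH:8])ccc1OCc1ccccc1.CC(C)[C:1](=O)[n+:3]1ccc(N2CCCC2)cc1.CC(=O)[O-:7]>>COc1cc(/C=C/[C@H](C(F)(F)F)[O:8][C:1](=O)C(C)C)ccc1OCc1ccccc1.CC(=O)[OH:7].c1c[n:3]ccc1N1CCCC1`. The step is an acyl transfer from an acyl pyridinium ion to an alcohol, with a carboxylate taking the proton. The forecaster had the drawings, the bonds that change, the method and what was asked, but no number. The substrate carries the hydroxyl group O8-H8 on the carbon that also bears the trifluoromethyl group. The isobutyryl pyrrolidinopyridinium has a formal positive charge on its ring nitrogen N3, which is bonded to the acyl carbon C1.

The forecaster reasoned that acetate would act as a general base toward the hydroxyl group. The forecaster pictured one concerted event, with O8 attacking C1 and H8 moving to O7. The trifluoromethyl group should make the hydroxyl proton acidic and the oxygen a poor nucleophile. The forecaster reasoned that attack would need substantial deprotonation, so O8-H8 should be clearly stretched at the saddle point. The proton should then stand well toward O7. The forecaster expected C1 to be nearly tetrahedral at the transition state and the ring nitrogen to be beginning to leave. C1-N3 should be clearly stretched there, but it should stop short of breaking.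

The forecaster judged that several contributions would meet in the barrier. It expected a strongly stabilized ion pair in the gas phase. The isobutyryl branching, the trifluoromethyl group and the weak nucleophile should all add to the cost. The substituted pyridinium ring should also be less electrophilic than a simple one. Base assistance and the collapse of charge should pull the other way.

The source of both geometries and energies is a neural network potential named OrbMol v2. The potential imitates ωB97M-V/def2-TZVPD. A small network taught on like steps at the potential's target DFT level adjusted the electronic energies and left the geometries unchanged. Values are gas-phase electronic energy, counted from the minimum on the reactant side; at the start of the path the molecules form one complex.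

For the height of this step the calculation arrives at an activation barrier of 5.9 kcal/mol. The blind guess of 12.0 kcal/mol for the barrier lies 6.1 kcal/mol over the calculated value. The step as a whole comes with an energy change of -27.7 kcal/mol between the minima at either end, the products lying together as one complex. The barrier counts from a single conformer and arrangement of the partners, and a lower one may exist.

The individual bonds come next. Bond orders are of Wiberg's kind, by GFN2-xTB. The saddle point shows O8-C1 measuring 2.14 Å at the saddle and H8-O7 measuring 1.10 Å at the saddle point. The product has O8-C1 measuring 1.35 Å in the path's last minimum and H8-O7 measuring 1.02 Å at the path's end. For these two bonds the transition state has O8-C1 with a bond order of 0.24 at the saddle and H8-O7 with a bond order of 0.58.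

The bond to the ring nitrogen is the next question. The reactant has a C1-N3 distance of 1.47 Å at the reactant end, and the transition state has a C1-N3 distance of 1.51 Å in the transition state. The guess of 1.70 Å for C1-N3 is 0.19 Å longer than the calculated value. Its bond order appears as C1-N3 with a bond order of 0.86.

The remaining bond is O8-H8, which breaks in this step. The transition state carries O8-H8 with a bond order of 0.25. The reactant has O8-H8 of length 1.01 Å at the start of the path, and the transition state has an O8-H8 length of 1.37 Å at the transition state. The forecast of 1.35 Å for O8-H8 is 0.02 Å shorter than the calculated value. Electronic energies include no zero-point energy, while a hydrogen moves in this step. Not drawn is a hydrogen bond at the end, from the former H8 to N3. The path ends with the pyridine off the carbon, and a shallow adduct in between cannot be ruled out at the reference level.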